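`CO[C:6]([O:7][CH2:8][C:3](c1cccc(Cl)c1)=[CH2:5])=[S:2]`

Good morning, everyone. Start with the ring of six atoms in which the bonds change: S2, C6, O7, C8, C3 and C5. You will find all six in the labelled reaction: `CO[C:6]([O:7][CH2:8][C:3](c1cccc(Cl)c1)=[CH2:5])=[S:2]>>CO[C:6](=[O:7])[S:2][CH2:5][C:3](c1cccc(Cl)c1)=[CH2:8]`. The step drawn here, read from left to right, is a concerted [3,3] rearrangement of an O-allylic thiono compound to the S-allylic thiolo compound.

Walk round that ring on the left-hand side with me. C6 carries the methoxy group, a double bond to S2 and a single bond to O7. O7 is joined to the methylene carbon C8, and C8 to C3. C3 bears the chlorophenyl group and a double bond to the methylene end C5. S2 and C5 have no bond between them on this side.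

Now take the right-hand side. C6 still carries the methoxy group, but you now see a double bond to O7 and a single bond to S2. S2 is joined to C5, C5 to C3, and the double bond from C3 runs to C8. The chlorophenyl group stays on C3.

Two bonds are at stake: S2-C5 forms and O7-C8 breaks. The other ring bonds shift as well. C6-O7 rises to a double bond, and C8-C3 rises to a double bond. S2-C6 drops to a single bond, and C3-C5 drops to a single bond. Notice that the carbon taking up sulfur, C5, is a different carbon from the one losing oxygen, C8, and that C3 sits between the two.

You need two conventions for everything that comes next. Throughout, energies are given in electronic energy at B3LYP-D3(BJ)/def2-SVP in the gas phase, unless something else is named, and a barrier is counted from the minimum at the reactant end of the path. Likewise, bond orders are Wiberg bond orders in the IAO basis.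

You have the structures, so let us put our questions to the calculation. Where does the transition state lie on the path? The transition state comes at 39% of the stretch of the path in which the bonds change. Keep your eye on S2-C5 and O7-C8 here. 39% into the stretch of the path in which the bonds change, the electronic energy at B3LYP-D3(BJ)/def2-SVP in the gas phase stands at 23.7 kcal/mol above the minimum at the reactant end of the path; S2-C5 is 2.54 Å long (bond order 0.33), O7-C8 is 1.89 Å long (0.43).

How high is the barrier? The path has a 23.7 kcal/mol barrier in electronic energy above the minimum at the reactant end of the path at B3LYP-D3(BJ)/def2-SVP in the gas phase. Beside it stands a 29.3 kcal/mol barrier in electronic energy above the minimum at the reactant end of the path at ωB97M-V/def2-TZVP//B3LYP-D3(BJ)/def2-SVP in the gas phase.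

How far have the two bonds come at the transition state? The two forming and breaking bonds have made 43% of their change in bond order at the transition state, on average: by that measure (under 40% early, over 60% late) it is central; where it lies on the way, in per cent of the stretch, is another measure. The path has a single stage.

Stay with S2-C5 and O7-C8, and move on along the path. 96% into the stretch of the path in which the bonds change, the electronic energy at B3LYP-D3(BJ)/def2-SVP in the gas phase stands at 5.1 kcal/mol above the minimum at the reactant end of the path; S2-C5 is 1.99 Å long (bond order 0.88), O7-C8 is 2.45 Å long (0.03). The point at 96% of that stretch is not the path's end: its energy stands 15.5 kcal/mol above the minimum at the product end of the path. The step has a reaction energy of -10.4 kcal/mol in electronic energy between the minima at the two ends of the path at B3LYP-D3(BJ)/def2-SVP in the gas phase.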